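Two formyl groups and a methyl group sit on one nitrogen in this reaction as drawn: `C[N:9]([CH:8]=O)[CH:2]=[O:5]>>C/[N:9]=[CH:2]/[O:5][CH:8]=O`. In this step, as in every member of its class, a carbon-oxygen bond forms, a carbon-nitrogen bond breaks, a carbon-nitrogen single bond becomes a double bond and a carbon-oxygen double bond becomes a single bond; the members are steps that start from one molecule, all from two public data sets and recomputed here. Membership goes by the changing bonds and by which of them share an atom, not by what else the molecule bears; the largest member has 10 non-hydrogen atoms.

The reactant is an open-chain imide, neutral as drawn and free of any ring. N9 is its nitrogen, and it bears the methyl group, C2 and C8. C2 and C8 are the two formyl carbons, each with one hydrogen and one doubly bonded oxygen. O5 is the oxygen of the formyl group at C2. The two formyl groups are identical as drawn, and the labels alone tell them apart: O5 is the oxygen that takes part, and C8 is the carbon that changes partner. C8-O5 forms, joining the carbon of one formyl group to the oxygen of the other. N9-C8 breaks. N9-C2 rises to a double bond, and C2-O5 drops to a single bond. At the saddle point, N9, C2, O5 and C8 make up a ring of four atoms. What is new in the product is an imine joined through O5 to a formate ester: N9 now bears the methyl group and a double bond to C2, C2 bears its hydrogen and O5, and C8 bears its hydrogen, its doubly bonded oxygen and O5.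

Measured from the minimum at the reactant end of the path, the two barriers share one level, B3LYP-D3(BJ)/def2-SVP, which also gave geometries and harmonic frequencies; the gas counts as ideal, 1 atm, 298.15 K; in this class one molecule passes through the saddle point. The Gibbs free energy of activation is the electronic barrier plus the changes in zero-point energy and thermal enthalpy, plus the entropy term, which is minus the temperature times the change in entropy. This step has an electronic barrier of 44.0 kcal/mol; in free energy it stands at 42.9 kcal/mol: a correction of -1.1 kcal/mol. 111 steps of the class are counted: their median correction is -2.3 kcal/mol, and four of five run from -3.1 kcal/mol to -1.1 kcal/mol; this step's correction lies at the upper end of that range. An estimate for a further step of the class: its electronic barrier with 2.3 kcal/mol taken off, give or take 1.2 kcal/mol; at least four counted steps in five bear that out. Tried on this step: 44.0 kcal/mol with 2.3 kcal/mol taken off comes to 41.7 kcal/mol; the calculation gives 42.9 kcal/mol: 1.2 kcal/mol off, inside the margin.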